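Read the groups off the drawn reaction: `C/[N+:3]([O-:7])=[CH:5]/C1CC1.C[C:1](C(=O)C(F)(F)F)=[CH2:8]>>C[N:3]1[O:7][CH2:8][C@:1](C)(C(=O)C(F)(F)F)[C@@H:5]1C1CC1`. On the left, C5 carries one hydrogen and a cyclopropyl ring and stands double-bonded to N3. N3 carries a methyl group and O7, with a formal positive charge on N3 and a formal negative charge on O7. In the other reactant, C1 carries a methyl group and a trifluoroacetyl group, and it stands double-bonded to C8, a methylene end. The step drawn here, read from left to right, is a 1,3-dipolar cycloaddition of a nitrone to an alkene.

Two bonds form: C5-C1 joins the two carbons, and O7-C8 joins the oxygen to the methylene end. C5-N3 drops to a single bond, and C1-C8 drops to a single bond. The drawn product holds a five-membered ring of one nitrogen, one oxygen and three carbons, and it carries no formal charges. Going round that ring, N3 is bonded to O7, O7 to C8, C8 to C1, C1 to C5 and C5 back to N3. The methyl group stays on N3, the cyclopropyl ring stays on C5, and C1 keeps its methyl and trifluoroacetyl groups. C1 and C5 are drawn as stereocentres. The transition state of the calculation is exo, with the trifluoroacetyl group as the reference group, and s-cis. The drawing leaves open how high the path climbs, where its transition state lies and how the two new bonds share out the change.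

The setting, unless another is named: electronic energy, B3LYP-D3(BJ)/def2-SVP, the gas phase, with a barrier measured from the complex of the two partners. The bond orders are of Wiberg's kind, in the IAO basis. The atoms to watch along the path are C5, C1, O7 and C8. The point at 4% of the stretch of the path in which the bonds change has an electronic energy at B3LYP-D3(BJ)/def2-SVP in the gas phase of 3.5 kcal/mol above the complex of the two partners, with 2.96 Å for C5-C1 (bond order 0.04), 2.31 Å for O7-C8 (0.14).

Where does the transition state lie? 47% of the stretch of the path in which the bonds change lies before the transition state. By the second measure, the two forming bonds have made 43% of their change in bond order at the transition state, on average: by that measure (under 40% early, over 60% late) it is central; where it lies on the way, in per cent of the stretch, is another measure.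

How high does it stand? The climb comes out as a barrier of 12.9 kcal/mol above the complex of the two partners, in electronic energy at B3LYP-D3(BJ)/def2-SVP in the gas phase. Beside it stands a barrier of 14.1 kcal/mol above the complex of the two partners, in electronic energy at ωB97M-V/def2-TZVP//B3LYP-D3(BJ)/def2-SVP in the gas phase.

Do the two new bonds change together or one after the other? Along the path C5-C1 lags behind O7-C8. O7-C8 reaches half of its change at 39% of the stretch of the path in which the bonds change, and C5-C1 reaches half of its change at 68% of that stretch. O7-C8 is further along than C5-C1 at the transition state. The path has a single stage.

The bonds to read next are C5-C1 and O7-C8. The point at 99% of the stretch of the path in which the bonds change has an electronic energy at B3LYP-D3(BJ)/def2-SVP in the gas phase of 4.2 kcal/mol below the complex of the two partners, with 1.72 Å for C5-C1 (bond order 0.83), 1.45 Å for O7-C8 (0.93). The point at 99% of that stretch is not the path's end: its energy stands 6.5 kcal/mol above the minimum at the product end of the path. The calculation gives a reaction energy of -10.7 kcal/mol between the minima at the two ends of the path, in electronic energy at B3LYP-D3(BJ)/def2-SVP in the gas phase.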